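Student: Which bonds change when this sulfenic acid adds across this alkyne, and how high is the barrier on the way?

Tutor: Good question. Let us begin with the drawing and read it slowly, atom by atom. Here is the reaction: `CC(C)(c1ccco1)[C:3]#[CH:1].C[S:7][OH:4]>>CC(C)(c1ccco1)[C:3](=[CH2:1])[S@@:7](C)=[O:4]`. On the left you have two molecules. In the alkyne, C1 and C3 are joined by a triple bond. C1 is the terminal carbon and carries one hydrogen. C3 carries a quaternary carbon, and that carbon bears two methyl groups and a furan ring. In the sulfenic acid, S7 carries a methyl group and O4, and O4 carries H4.

Now look at the right-hand side. C1 and C3 are joined by a double bond, C1 carries two hydrogens, one of them the former H4, and C3 carries S7 as well as the quaternary carbon. S7 keeps its methyl group and O4, and O4 is now bonded to S7 alone, by a double bond in place of the single bond. Notice also that the quaternary carbon, its two methyl groups and the furan ring appear unchanged on both sides. Three changes can be read off: C1-H4 forms, C3-S7 forms, and O4-H4 breaks. The step drawn here, read from left to right, is a syn addition of a sulfenic acid to an alkyne over five centres, giving the vinyl sulfoxide.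

The drawing leaves open how these changes run along the path, and for that we turn to the calculation. The setting, unless another is named: electronic energy, B3LYP-D3(BJ)/def2-SVP, the gas phase; a barrier is measured from the complex of the two partners. Charges are IAO charges and bond orders are Wiberg bond orders in the IAO basis.

Now follow the reaction from the reactant end. H4 passes from O4 to C1, and S7 gains C3 as a new partner. Read C1-H4, C3-S7 and O4-H4 at this point of the path. 25% into the stretch of the path in which the bonds change, the electronic energy at B3LYP-D3(BJ)/def2-SVP in the gas phase stands at 8.3 kcal/mol above the complex of the two partners; C1-H4 is 1.80 Å long (bond order 0.10), C3-S7 is 2.63 Å long (0.13), O4-H4 is 1.00 Å long (0.76).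

Where does the transition state lie? The transition state lies at 56% of the stretch of the path in which the bonds change. How high does it stand? The calculation arrives at a barrier in electronic energy above the complex of the two partners at B3LYP-D3(BJ)/def2-SVP in the gas phase that comes to 13.3 kcal/mol. Beside it stands a barrier in electronic energy above the complex of the two partners at ωB97M-V/def2-TZVP//B3LYP-D3(BJ)/def2-SVP in the gas phase that comes to 16.4 kcal/mol.

Now return to the same three bonds, C1-H4, C3-S7 and O4-H4, and keep your eye on H4 between O4 and C1. 56% into the stretch of the path in which the bonds change, the electronic energy at B3LYP-D3(BJ)/def2-SVP in the gas phase stands at 13.3 kcal/mol above the complex of the two partners; C1-H4 is 1.48 Å long (bond order 0.34), C3-S7 is 2.35 Å long (0.39), O4-H4 is 1.14 Å long (0.54). The path goes on beyond the point at 56% of that stretch: the energy there is still 31.0 kcal/mol above the minimum at the product end of the path. The whole step has a reaction energy of -17.7 kcal/mol in electronic energy between the minima at the two ends of the path at B3LYP-D3(BJ)/def2-SVP in the gas phase.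

Do O4-H4 and C1-H4 change together or one after the other? Along the path O4-H4 and C1-H4 change together.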